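The acetoxy member is drawn as `CO[C:7]([O:3][CH2:1][C:5](OC(C)=O)=[CH2:2])=[S:4]>>CO[C:7](=[O:3])[S:4][CH2:2][C:5](OC(C)=O)=[CH2:1]`, and the phenyl member as `CO[C:7]([O:3][CH2:1][C:5](c1ccccc1)=[CH2:2])=[S:4]>>CO[C:7](=[O:3])[S:4][CH2:2][C:5](c1ccccc1)=[CH2:1]`. As drawn, from left to right, either reaction is a [3,3] rearrangement of an O-allylic thiono compound to the S-allylic thiolo compound, drawn as one step.

Both members share one frame. C7 carries a methoxy group, a sulfur atom S4 by a double bond, and an oxygen atom O3 by a single bond. O3 is bonded to the methylene carbon C1, C1 to C5, and C5 by a double bond to the terminal methylene carbon C2. In both members the new bond S4-C2 forms and the O3-C1 bond breaks in the one drawn step. C7-O3 rises to a double bond and S4-C7 drops to a single bond. C1-C5 rises to a double bond and C5-C2 drops to a single bond. S4, C7, O3, C1, C5 and C2 make up the ring of six atoms at the transition state. One group differs: the acetoxy member has an acetoxy group on C5, bonded through oxygen, and the phenyl member has a phenyl ring on C5, bonded through a ring carbon. C5 belongs to the ring of reacting atoms and stands next to C1 and C2, the atoms that lose and gain a bond. In each product, C7 bears the methoxy group, a carbonyl oxygen O3 and S4; S4 is bonded to C2, and C5 keeps its group and carries C1 as the terminal methylene carbon.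

The two barriers have one kind of zero: the reactant at its lowest located minimum; both levels are asked on one set of geometries, optimised at B3LYP-D3(BJ)/def2-SVP; a gap is called only where it is larger than 1.0 kcal/mol; every barrier below is an electronic energy in the gas phase. The acetoxy member's barrier stands at 28.0 kcal/mol and the phenyl member's at 23.7 kcal/mol at B3LYP-D3(BJ)/def2-SVP, a gap of 4.3 kcal/mol with the phenyl member as the lower. The acetoxy member comes to a barrier of 27.2 kcal/mol at B3LYP-D3(BJ)/def2-TZVP, the phenyl member to one of 22.8 kcal/mol, a gap of 4.4 kcal/mol with the phenyl member as the lower. With the change of level the acetoxy member's barrier moves by -0.8 kcal/mol and the phenyl member's by -0.9 kcal/mol: the gap (the phenyl member's barrier less the acetoxy member's) goes from -4.3 kcal/mol to -4.4 kcal/mol and so moves by 0.1 kcal/mol. Across 143 counted pairs of 121 reactions in this class, a barrier's move has a median size of 1.4 kcal/mol, a gap's move one of 0.3 kcal/mol, and eight of ten gaps move by no more than 0.8 kcal/mol; 79 of the pairs have a gap that is called at B3LYP-D3(BJ)/def2-SVP: at B3LYP-D3(BJ)/def2-TZVP the order is kept in 63 of these, turned round in none and too close to call in 16; this pair is among those counted. For a further pair of this class, the gap at B3LYP-D3(BJ)/def2-TZVP is usually found within 0.8 kcal/mol of the gap at B3LYP-D3(BJ)/def2-SVP; a barrier by itself moves by 1.4 kcal/mol in the median, at least twice as far as a gap (0.3 kcal/mol); none of these numbers says how accurate either level is. This pair's gap moves by 0.1 kcal/mol, within the 0.8 kcal/mol that eight of ten keep; the order of the two holds, with the phenyl member the lower at B3LYP-D3(BJ)/def2-SVP as at B3LYP-D3(BJ)/def2-TZVP.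

How often such an estimate holds was counted on some computed cases of the class; for further cases it may hold less often.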